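Question: when `C=[N+](C)[N-]C(=O)OC` adds to `C#CCC(F)F`, which of the two possible orientations has the smaller barrier, and what sets the two transition states apart?

Begin with the labelled partners, `COC(=O)[N-:6][N+:2](C)=[CH2:8]` and `FC(F)C[C:9]#[CH:1]`. On the one partner, C8 is a methylene end, double-bonded to N2. N2 carries a methyl group and a formal positive charge. N6 is bonded to N2, carries a formal negative charge and bears the methoxycarbonyl group. On the other partner, C1 is the terminal alkyne carbon and carries a hydrogen. C9, at the other end of the triple bond, carries the difluoroethyl chain, with both fluorines on the far carbon of that chain.

The two ends of the one partner, C8 and N6, must each bond to one end of the other, C1 and C9, and there are two ways to pair them. The path named substituted carbon at nitrogen is `COC(=O)[N-:6][N+:2](C)=[CH2:8].FC(F)C[C:9]#[CH:1]>>COC(=O)[N:6]1[N:2](C)[CH2:8][CH:1]=[C:9]1CC(F)F`. Here C8-C1 and N6-C9 form, and the chain comes to stand on the ring carbon bonded to N6, as in `COC(=O)N1C(CC(F)F)=CCN1C`. The path named substituted carbon at carbon is `COC(=O)[N-:6][N+:2](C)=[CH2:8].FC(F)C[C:9]#[CH:1]>>COC(=O)[N:6]1[N:2](C)[CH2:8][C:9](CC(F)F)=[CH:1]1`. Here C8-C9 and N6-C1 form, and the chain comes to stand on the ring carbon bonded to C8, as in `COC(=O)[N:6]1[CH:1]=[C:9](CC(F)F)[CH2:8][N:2]1C`. On both paths C8-N2 drops to a single bond, and C1-C9 drops from a triple to a double bond. Each product holds a five-membered ring.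

The forecaster reasoned that C8 should be the electrophilic end of the dipole and N6 the nucleophilic end. The forecaster judged, probably mistakenly since the terminal carbon of such an alkyne is usually the more electron-rich, that the chain should leave C1 as the more electron-poor alkyne carbon, with the larger lobe in the empty orbital. From that premise it reasoned that the filled orbital on N6 should engage that empty orbital at C1, and that C8 would then meet C9. The forecaster argued that the chain should also have more room beside C8 than beside N6 with its ester group. The forecaster expected that the path named substituted carbon at carbon would have the lower barrier, and it guessed a size for the gap between the two.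

What follows is electronic energy at ωB97M-V/def2-TZVP on geometries from B3LYP-D3(BJ)/def2-SVP in the gas phase, with each barrier counted from the separated molecules, wherever nothing else is named. The blind forecast that the substituted carbon at carbon path would have the lower barrier does not hold: the barrier in electronic energy above the separated molecules at ωB97M-V/def2-TZVP//B3LYP-D3(BJ)/def2-SVP in the gas phase on the substituted carbon at carbon path, 6.3 kcal/mol, is higher than that on the substituted carbon at nitrogen path, 3.7 kcal/mol. On the size of the gap, the blind forecast of 2.5 kcal/mol for the gap by which the substituted carbon at carbon path would lie below the other, both barriers taken in electronic energy above the separated molecules at ωB97M-V/def2-TZVP//B3LYP-D3(BJ)/def2-SVP in the gas phase, came out 5.1 kcal/mol too large.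

The saddle points themselves come next. The charges are IAO charges and the bond orders are of Wiberg's kind, in the IAO basis, at B3LYP-D3(BJ)/def2-SVP. How far has each new bond come? One optimised structure has 2.19 Å for C8-C1 and 2.46 Å for N6-C9 at the transition state of the substituted carbon at nitrogen path, and the other has 2.31 Å for C8-C9 and 2.21 Å for N6-C1 at the transition state of the substituted carbon at carbon path. C8-C9 and N6-C1 are about equally far along at the transition state of the substituted carbon at carbon path. The transition state is early in both paths.

Set side by side, the barrier in electronic energy above the separated molecules at ωB97M-V/def2-TZVP//B3LYP-D3(BJ)/def2-SVP in the gas phase of the substituted carbon at carbon path lies 2.6 kcal/mol above that of the substituted carbon at nitrogen path. The substituted carbon at nitrogen path is favoured over the substituted carbon at carbon path, of the paths computed. For the two products, the reaction energy in electronic energy between the separate, relaxed molecules of the two sides at ωB97M-V/def2-TZVP//B3LYP-D3(BJ)/def2-SVP in the gas phase on the substituted carbon at carbon path, -67.7 kcal/mol, is higher than that on the substituted carbon at nitrogen path, -69.4 kcal/mol. Taken at the level of the geometries, the barrier in electronic energy above the separated molecules at B3LYP-D3(BJ)/def2-SVP in the gas phase on the substituted carbon at nitrogen path, -2.4 kcal/mol, is lower than that on the substituted carbon at carbon path, 0.4 kcal/mol.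

Now the atoms of the forming ring at the two saddle points. At C8, the charge on C8 at the transition state of the substituted carbon at nitrogen path, -0.16 e, and that at the transition state of the substituted carbon at carbon path, -0.16 e, are about the same. On the alkyne carbons, one path shows -0.26 e on C1 at the transition state of the substituted carbon at nitrogen path and 0.01 e on C9, and the other shows -0.16 e on C1 at the transition state of the substituted carbon at carbon path and -0.11 e on C9. At N6, the charge on N6 at the transition state of the substituted carbon at carbon path, -0.30 e, is more positive than that at the transition state of the substituted carbon at nitrogen path, -0.35 e. Does the charge on N6 at the transition state go along with the barrier here?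

In this pair the lower barrier in electronic energy above the separated molecules at ωB97M-V/def2-TZVP//B3LYP-D3(BJ)/def2-SVP in the gas phase goes with the more negative charge on N6 at the transition state.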